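Let us put the two molecules on the board: `CC[C:5]#[N+:9][CH2-:4].C[C:1]#[C:3]C1CCC1>>CC[C:5]1=[N:9][CH2:4][C:3](C2CCC2)=[C:1]1C`. On the left, C5 carries an ethyl group and is bonded to N9, which has the formal positive charge. N9 is bonded in turn to C4, a methylene end with the formal negative charge. In the alkyne, C1 carries a methyl group and C3 a cyclobutyl group. Two bonds form: C5-C1 and C4-C3. The product as drawn holds a five-membered ring.

As drawn, from left to right, this step is a 1,3-dipolar cycloaddition of a nitrile ylide to an alkyne.

The forecaster reasoned that the carbanion-like end at C4 makes the dipole strongly nucleophilic. It reasoned that nitrile ylides are among the most reactive dipoles. An alkyne with no activating groups should still be attacked. The forecaster judged an alkyne to be a stiffer partner than an alkene. The groups on C3 and C1 should also resist the approach a little. For the overall energy, the forecaster argued that two strong carbon-carbon bonds are made at the expense of one alkyne pi bond and the delocalized pi system of the ylide. The energetic ylide should end as an ordinary heterocycle, and the step should run downhill.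

Now we want numbers, so let us agree on terms: the setting, unless another is named: electronic energy, ωB97M-V/def2-TZVP//B3LYP-D3(BJ)/def2-SVP, the gas phase, with a barrier measured from the separated molecules. The calculation arrives at a 10.5 kcal/mol barrier in electronic energy above the separated molecules at ωB97M-V/def2-TZVP//B3LYP-D3(BJ)/def2-SVP in the gas phase. The blind forecast of 9.0 kcal/mol for the barrier in electronic energy above the separated molecules at ωB97M-V/def2-TZVP//B3LYP-D3(BJ)/def2-SVP in the gas phase proved 1.5 kcal/mol too low, which counts as a hit.

Where do we start counting? The two partners also form a complex, and from there we write a 15.6 kcal/mol barrier in electronic energy above the complex of the two partners at ωB97M-V/def2-TZVP//B3LYP-D3(BJ)/def2-SVP in the gas phase.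

Next we keep the geometries and change the method. On the geometries optimised at B3LYP-D3(BJ)/def2-SVP, the saddle point's and those of the minima on both sides, the barrier in electronic energy above the separated molecules in the gas phase comes to 7.9 kcal/mol at B3LYP-D3(BJ)/def2-SVP, 8.5 kcal/mol at PBE0-D3(BJ)/def2-TZVP, 11.9 kcal/mol at ωB97X-D/def2-TZVP and 10.5 kcal/mol at ωB97M-V/def2-TZVP. Take the first neighbour: in electronic energy in the gas phase, the change from B3LYP-D3(BJ)/def2-SVP to PBE0-D3(BJ)/def2-TZVP//B3LYP-D3(BJ)/def2-SVP moves the barrier, counted from the separated molecules, by 0.6 kcal/mol: the two values count as about the same. Then the second: in electronic energy in the gas phase, the change from B3LYP-D3(BJ)/def2-SVP to ωB97X-D/def2-TZVP//B3LYP-D3(BJ)/def2-SVP raises the barrier, counted from the separated molecules, by 4.0 kcal/mol.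

Last we bring in the continuum models. Going from the gas phase to a conductor-like polarizable continuum model of acetonitrile at B3LYP-D3(BJ)/def2-SVP, in electronic energy, raises the barrier, counted from the separated molecules, by 1.9 kcal/mol. Then, going from the gas phase to the SMD (solvation model based on density) continuum model of acetonitrile at B3LYP-D3(BJ)/def2-SVP, in electronic energy, raises the barrier, counted from the separated molecules, by 2.4 kcal/mol. Finally, going from the gas phase to the SMD (solvation model based on density) continuum model of toluene at B3LYP-D3(BJ)/def2-SVP, in electronic energy, raises the barrier, counted from the separated molecules, by 2.1 kcal/mol.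

Where does the step lead? We note a -83.5 kcal/mol reaction energy in electronic energy between the minima at the two ends of the path at B3LYP-D3(BJ)/def2-SVP in the gas phase. The path ends with a -89.0 kcal/mol reaction energy in electronic energy between the minima at the two ends of the path at ωB97M-V/def2-TZVP//B3LYP-D3(BJ)/def2-SVP in the gas phase. The two sides show a -94.1 kcal/mol reaction energy in electronic energy between the separate, relaxed molecules of the two sides at ωB97M-V/def2-TZVP//B3LYP-D3(BJ)/def2-SVP in the gas phase. The blind forecast of -72.0 kcal/mol for the reaction energy in electronic energy between the separate, relaxed molecules of the two sides at ωB97M-V/def2-TZVP//B3LYP-D3(BJ)/def2-SVP in the gas phase proved 22.1 kcal/mol too high.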